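How high is the barrier of this step, when one saddle point seems to carry several numbers?

Start with what sits on the reacting atoms in `[CH:5]#[N+:9][S-:4].CC/[CH:6]=[CH:2]/C=O>>CC[C@@H:6]1[CH:5]=[N:9][S:4][C@H:2]1C=O`. C2 carries the aldehyde group and C6 carries the ethyl group. C5 carries one hydrogen, and it is tied through N9 to S4. N9 has a formal plus charge and S4 a formal minus charge. Now read across the arrow. C5-C6 forms, S4-C2 forms, and C6-C2 drops to a single bond. C5-N9 is drawn triple on the left and double on the right. The product `CC[C@@H]1C=NS[C@H]1C=O` holds a five-membered ring.

The step drawn here, read from left to right, is a 1,3-dipolar cycloaddition of a nitrile sulfide to an alkene.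

From the structures alone, what height would you put on the climb? The forecaster reasoned that the sulfur end of the dipole should be electron-rich and the alkene electron-poor. It reasoned that this pairing should be favourable. The forecaster judged the dipole to be a high-energy species with weak bonding at sulfur. The barrier would then be set largely by the cost of bending the linear dipole. For the energy of the whole step, the forecaster reasoned that two pi bonds would be traded for two sigma bonds. The forecaster thought that a weaker carbon-sulfur sigma bond should temper the gain.

Now we need a reference point. What follows is electronic energy at ωB97M-V/def2-TZVP on geometries from B3LYP-D3(BJ)/def2-SVP in the gas phase wherever nothing else is named, with each barrier counted from the separated molecules. The calculation gives a barrier of 7.6 kcal/mol in electronic energy above the separated molecules at ωB97M-V/def2-TZVP//B3LYP-D3(BJ)/def2-SVP in the gas phase. As to the height of the climb, the blind forecast of 12.0 kcal/mol for the barrier in electronic energy above the separated molecules at ωB97M-V/def2-TZVP//B3LYP-D3(BJ)/def2-SVP in the gas phase lies 4.4 kcal/mol over the calculated value.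

Keep the saddle point and change only the kind of energy. Zero-point energy comes first, with a barrier of 9.0 kcal/mol in electronic energy with zero-point energy above the separated molecules at ωB97M-V/def2-TZVP//B3LYP-D3(BJ)/def2-SVP in the gas phase. The enthalpy of activation is the enthalpy difference between the saddle point and the separated molecules, which puts zero-point energy, thermal energy and the pressure-volume term on top of the electronic energy. Enthalpy then brings a barrier of 8.2 kcal/mol in enthalpy above the separated molecules at ωB97M-V/def2-TZVP//B3LYP-D3(BJ)/def2-SVP in the gas phase. The harmonic treatment of free energy gives a barrier of 19.7 kcal/mol in free energy (harmonic, 1 atm) above the separated molecules at ωB97M-V/def2-TZVP//B3LYP-D3(BJ)/def2-SVP in the gas phase. With the low modes treated after Grimme, the figure is a barrier of 20.3 kcal/mol in free energy (low modes after Grimme, 1 atm) above the separated molecules at ωB97M-V/def2-TZVP//B3LYP-D3(BJ)/def2-SVP in the gas phase. The standard state comes next, and there you find a barrier of 17.8 kcal/mol in free energy (harmonic, 1 M) above the separated molecules at ωB97M-V/def2-TZVP//B3LYP-D3(BJ)/def2-SVP in the gas phase. The low-mode treatment at that standard state gives a barrier of 18.4 kcal/mol in free energy (low modes after Grimme, 1 M) above the separated molecules at ωB97M-V/def2-TZVP//B3LYP-D3(BJ)/def2-SVP in the gas phase.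

Now hold the geometries still and change the method instead. On the geometries optimised at B3LYP-D3(BJ)/def2-SVP, the saddle point's and those of the minima on both sides, the barrier in electronic energy above the separated molecules in the gas phase comes to 2.4 kcal/mol at B3LYP-D3(BJ)/def2-SVP, 9.7 kcal/mol at B3LYP/6-31G(d), 2.4 kcal/mol at B3LYP-D3(BJ)/6-31G(d), 6.6 kcal/mol at ωB97X-D/def2-SVP and 7.6 kcal/mol at ωB97M-V/def2-TZVP. Take the comparisons with the geometry's own level one at a time. To begin with, going from B3LYP-D3(BJ)/def2-SVP to B3LYP/6-31G(d)//B3LYP-D3(BJ)/def2-SVP, in electronic energy in the gas phase, raises the barrier, counted from the separated molecules, by 7.4 kcal/mol. Next, going from B3LYP-D3(BJ)/def2-SVP to B3LYP-D3(BJ)/6-31G(d)//B3LYP-D3(BJ)/def2-SVP, in electronic energy in the gas phase, moves the barrier, counted from the separated molecules, by 0.1 kcal/mol, which counts as about the same. Then going from B3LYP-D3(BJ)/def2-SVP to ωB97X-D/def2-SVP//B3LYP-D3(BJ)/def2-SVP, in electronic energy in the gas phase, raises the barrier, counted from the separated molecules, by 4.2 kcal/mol.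

Finally, where does the step lead? The step has a -45.7 kcal/mol reaction energy in electronic energy between the minima at the two ends of the path at ωB97M-V/def2-TZVP//B3LYP-D3(BJ)/def2-SVP in the gas phase. It also has a -36.9 kcal/mol reaction energy in electronic energy between the minima at the two ends of the path at B3LYP-D3(BJ)/def2-SVP in the gas phase. The separated species show a -49.6 kcal/mol reaction energy in electronic energy between the separate, relaxed molecules of the two sides at ωB97M-V/def2-TZVP//B3LYP-D3(BJ)/def2-SVP in the gas phase. The blind forecast of -45.0 kcal/mol for the reaction energy in electronic energy between the separate, relaxed molecules of the two sides at ωB97M-V/def2-TZVP//B3LYP-D3(BJ)/def2-SVP in the gas phase lies 4.6 kcal/mol over the calculated value.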